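`FC(F)[CH2:6][OH:1].FC(F)[C:5](c1ccc(Br)cc1)=[O:3]>>FC(F)[CH:6]=[O:1].FC(F)[C@H:5](c1ccc(Br)cc1)[OH:3]`

`FC(F)[CH2:6][OH:1].Fc1c(F)c(F)c([C:5](C(F)F)=[O:3])c(F)c1F>>FC(F)[CH:6]=[O:1].Fc1c(F)c(F)c([C@H:5](C(F)F)[OH:3])c(F)c1F`

Read from left to right, both reactions drawn here are of one class: each is an uncatalysed transfer of two hydrogens from an alcohol to a carbonyl group.

Fixed in the 4-bromophenyl member and the pentafluorophenyl member: the alcohol, difluoroethanol, and everything done to it. Its C6 carries O1, two hydrogens, one of them H6, and a difluoromethyl group; O1 carries H1. The carbonyl partner in each is a ketone, with C5 double-bonded to O3 and a difluoromethyl group on C5 as well. Two bonds form and two break, the same four in both members. H6-C5 forms and H6-C6 breaks: one hydrogen, carbon to carbon. H1-O3 forms and O1-H1 breaks: the other hydrogen, oxygen to oxygen. C6-O1 rises to a double bond, and C5-O3 drops to a single bond.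

One thing differs: the aryl ring on C5. The 4-bromophenyl member has a six-membered carbon ring with a bromine on the ring carbon opposite the one bound to C5, and hydrogens on the other four. The pentafluorophenyl member has the same ring with fluorine on all five free ring carbons. The changed group sits directly on a reacting atom: C5 is the carbon that takes up H6. The bromine or the fluorines sit further off, out on the ring. Products: difluoroacetaldehyde, the same in both members, with C6 carrying one hydrogen and double-bonded to O1; and a secondary alcohol, where C5 holds the former H6, O3, the ring and the difluoromethyl group, and O3 holds the former H1.

Both media use one set of geometries, optimised in the gas phase; no lower barrier is named where the two lie within 1.0 kcal/mol; for either member a barrier is the height above the separated molecules; the kind of energy and the level stay the same throughout: electronic energy, at B3LYP-D3(BJ)/def2-SVP. The barriers in the gas phase are 23.2 kcal/mol for the 4-bromophenyl member and 20.4 kcal/mol for the pentafluorophenyl member; the pentafluorophenyl member's is the lower by 2.8 kcal/mol. For the 4-bromophenyl member the barrier in a conductor-like polarizable continuum model of acetonitrile is 24.9 kcal/mol, for the pentafluorophenyl member it is 23.6 kcal/mol; between the two lies a gap of 1.3 kcal/mol, the pentafluorophenyl member being the lower. Between the gas phase and the conductor-like model of acetonitrile the two barriers move by +1.7 kcal/mol (the 4-bromophenyl member) and +3.2 kcal/mol (the pentafluorophenyl member); taken as the pentafluorophenyl member's barrier less the 4-bromophenyl member's, the gap is -2.8 kcal/mol in the gas phase and -1.3 kcal/mol in the conductor-like model of acetonitrile, a move of 1.5 kcal/mol. Over 271 counted pairs, made of 267 reactions of this class, 2.4 kcal/mol is the median size of a barrier's move and 0.4 kcal/mol that of a gap's; eight of ten gaps move by 0.9 kcal/mol or less; 163 of the pairs have a gap that is called in the gas phase: in the conductor-like model of acetonitrile the order is kept in 133 of these, turned round in none and too close to call in 30; the class's count takes in this pair too. If a further pair of this class is in question, the gap in the conductor-like model of acetonitrile is estimated as the gap in the gas phase, plus or minus 0.9 kcal/mol in eight cases of ten; a single barrier is another matter: its median move, 2.4 kcal/mol, is at least twice the gap's, 0.4 kcal/mol; the 0.9 kcal/mol comes from the spread of the gaps' moves and says nothing of the error of the continuum model. Here the gap moves by 1.5 kcal/mol, which is beyond the allowance of 0.9 kcal/mol; the order of the two holds, with the pentafluorophenyl member the lower in the gas phase as in the conductor-like model of acetonitrile.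

How often such an estimate holds was counted on some computed cases of the class; for further cases it may hold less often.

Outside that comparison, on the same geometries, the more reliable ωB97M-V/def2-TZVP gives gas-phase barriers of 33.7 kcal/mol for the 4-bromophenyl member and 31.1 kcal/mol for the pentafluorophenyl member.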